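The methyl member is `C[N:7]=[N+:5]=[N-:1].CC[C:6](C)=[CH2:2]>>CC[C@:6]1(C)[N:7](C)[N:5]=[N:1][CH2:2]1`, and the allyl member is `C=CC[N:7]=[N+:5]=[N-:1].CC[C:6](C)=[CH2:2]>>C=CC[N:7]1[N:5]=[N:1][CH2:2][C@:6]1(C)CC`.

Taken from left to right as drawn, the one reaction is a 1,3-dipolar cycloaddition of an azide to an alkene and so is the other.

Both members start from the same alkene, in which C6 carries a methyl and an ethyl group and is doubly bonded to the methylene carbon C2. On the left-hand side of each reaction stand two separate molecules: that alkene and an azide, whose nitrogen chain runs N7, N5, N1, with a formal positive charge on N5 and a formal negative charge on N1. On the right-hand side stands one neutral molecule with a five-membered ring of N7, N5, N1, C2 and C6; the formal charges are gone. Two bonds are new there: N7-C6 and N1-C2. C6-C2 drops to a single bond, and N7-N5 drops to a single bond. The one group that is changed is the substituent on N7: a methyl group in the methyl member, an allyl group in the allyl member. It is bonded to N7 on both sides, and N7 is an atom whose bonds change: the end of the azide chain on the left, a ring atom bonded to N5 and C6 on the right. The carbon-carbon double bond of the allyl group stands beyond that group's methylene carbon, outside the ring.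

Both reaction energies are defined alike: the difference between the separate, relaxed molecules of the two sides, with the left-hand side subtracted; lower means more negative or less positive, and a lower member is named only where the two differ by more than 1.0 kcal/mol; neither the kind of energy nor the medium changes: each number is an electronic reaction energy in the gas phase; at neither level is a structure relaxed again: reactants and products stand as optimised at B3LYP-D3(BJ)/def2-SVP.

At B3LYP/def2-SVP the methyl member shows a reaction energy of -20.7 kcal/mol, the allyl member one of -19.6 kcal/mol; the two differ by 1.1 kcal/mol, with the methyl member the lower.

The methyl member has a reaction energy of -28.3 kcal/mol at B3LYP-D3(BJ)/def2-SVP, the allyl member one of -28.8 kcal/mol; the two differ by 0.5 kcal/mol: too close to call.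

Subtracting the methyl member's reaction energy from the allyl member's gives the energy of a formal exchange: the allyl member's reaction forwards, the methyl member's backwards.

On going from B3LYP/def2-SVP to B3LYP-D3(BJ)/def2-SVP the reaction energy of the methyl member shifts by -7.6 kcal/mol, the one of the allyl member by -9.2 kcal/mol; the difference was +1.1 kcal/mol and becomes -0.5 kcal/mol: a change of 1.6 kcal/mol.

The count for this class covers 490 pairs built from 505 reactions: one reaction energy shifts by 7.2 kcal/mol and a pair's difference by 0.7 kcal/mol (median sizes); in eight pairs out of ten the difference changes by 1.2 kcal/mol at most; of 353 pairs with a lower member at B3LYP/def2-SVP, that member is still the lower at B3LYP-D3(BJ)/def2-SVP in 310, the other one in none, and the call is too close in 43; this pair was itself counted.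

For one more pair from the class, take the difference at B3LYP-D3(BJ)/def2-SVP to be its value at B3LYP/def2-SVP: within 1.2 kcal/mol of that value eight times out of ten; of the 353 ranked pairs the ranking survives in 310; single reaction energies are shifted at least twice as much, 7.2 kcal/mol against 0.7 kcal/mol in the median; the counts compare one setting with the other and give no verdict on either level.

The rule, applied to this pair, misses by 1.6 kcal/mol, outside the 1.2 kcal/mol allowed; at B3LYP/def2-SVP the lower reaction energy belongs to the methyl member; at B3LYP-D3(BJ)/def2-SVP the call is too close.

How often such an estimate holds was counted on some computed cases of the class; for further cases it may hold less often.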